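The question is which bonds change in the step `N#CC[C:5]1=[CH:7][CH2:2][S:1](=O)(=O)[C@@H:9]1c1ccccc1>>N#CC/[C:5]([CH:7]=[CH2:2])=[CH:9]\c1ccccc1.O=[S:1]=O`, and how high its barrier is.

Two bonds have to break, C2-S1 and C9-S1, and no new bond forms between atoms that were apart. Three further bonds change order: C2-C7 rises to a double bond, C5-C9 rises to a double bond, and C7-C5 drops to a single bond.

The reactant `N#CC[C:5]1=[CH:7][CH2:2][S:1](=O)(=O)[C@@H:9]1c1ccccc1` is a sulfone built on a five-membered ring of S1, C2, C7, C5 and C9. S1 carries two oxygen atoms, and its two ring bonds run to C2, a methylene carbon, and to C9, a stereocentre as drawn that bears one hydrogen and the phenyl group. The ring double bond lies between C5 and C7. C5 carries the cyanomethyl group, and C7 carries one hydrogen.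

Now take S1 out of the ring. It keeps its two oxygen atoms alone, and that is sulfur dioxide, `O=S=O`. C2 and C9 each stand one bond short of a full valence. The double bond between C5 and C7 makes up both shortfalls: the four carbons C2, C7, C5 and C9 remain joined as an open chain, with double bonds at C2-C7 and C5-C9 and a single bond at C7-C5. The organic product `[CH2:2]=[CH:7]/[C:5](=[CH:9]/c1ccccc1)CC#N` is therefore a diene, with a methylene end at C2 and the phenyl group at C9. As drawn, the phenyl group and the cyanomethyl group stand on the same side of C5-C9. The cyano group and the phenyl group are drawn alike on both sides of the reaction.

The height of the barrier is left to the calculation.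

No structure was relaxed in a solvent: each number there rests on single points at the gas-phase geometries and is set against the gas phase; energies are electronic, at B3LYP-D3(BJ)/def2-SVP, the barrier counted from the minimum at the reactant end of the path; 0.5 kcal/mol or less counts as about the same.

For the extrusion of sulfur dioxide from the ring, the calculation gives a barrier of 19.1 kcal/mol in the gas phase.

S1 is the atom that both breaking bonds share.

In the conductor-like model acetonitrile raises the barrier by 1.4 kcal/mol and toluene raises it by 0.8 kcal/mol.

In SMD acetonitrile raises the barrier by 1.2 kcal/mol and toluene raises it by 0.5 kcal/mol: the second counts as about the same as in the gas phase.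

Which of the two continuum models is used, the conductor-like one or SMD, moves the barrier by no more than 0.5 kcal/mol for either solvent.

The charges are IAO charges.

The labelled atoms are S1, C2, C7, C5 and C9 as drawn: C2-S1 and C9-S1 break, C2-C7 and C5-C9 rise to double bonds, and C7-C5 drops to a single bond.

Signs aside, the labelled atoms bear 0.62 e less charge at the transition state than at the reactant end of the path.

In every 100 steps computed alike whose labelled atoms bear over 0.10 e less charge, signs aside, at the transition state, acetonitrile in the conductor-like model lowers the barrier in 31, raises it in 34 and leaves it about the same in 35: this step belongs to the 34 with the higher barrier; in SMD acetonitrile raises this step's barrier. B3LYP-D3(BJ)/def2-SVP puts this step's gas-phase barrier too low: on the same geometries ωB97M-V/def2-TZVP gives 32.6 kcal/mol.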